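`N#CC/[CH:4]=[CH:5]/[CH2:1][B:7](Cl)Cl>>N#CC[C@H:4]([CH:5]=[CH2:1])[B:7](Cl)Cl`

`Clc1ccccc1/[CH:4]=[CH:5]/[CH2:1][B:7](Cl)Cl>>Clc1ccccc1[C@H:4]([B:7](Cl)Cl)[CH:5]=[CH2:1]`

Each of the two reactions drawn here, read from left to right, is a 1,3-borotropic shift of an allylboron compound.

One group separates the two substrates: the cyanomethyl member carries a cyanomethyl group on C4, and the 2-chlorophenyl member carries a 2-chlorophenyl ring there. Each starting material has a three-carbon chain running C1, C5, C4, with the carbon-carbon double bond between C5 and C4. Boron atom B7, bearing two chlorines, is attached to the methylene end, C1. In both reactions, B7-C4 forms and B7-C1 breaks. C1-C5 rises to a double bond and C5-C4 drops to a single bond. The changed group therefore stands directly on a reacting atom, the carbon that gains the bond to boron. In the cyanomethyl member, a methylene carbon links C4 to the cyano group. In the 2-chlorophenyl member, a ring carbon is bonded straight to C4, and the chlorine sits on the neighbouring ring carbon. Each product is again an allylboron compound, now with a terminal vinyl unit made of C5 and C1. Its C4 holds one hydrogen, the changed group, B7 and C5: four different substituents, making C4 a stereocentre, drawn as one configuration.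

The geometries come from B3LYP-D3(BJ)/def2-SVP for both levels; the numbers compared are electronic energies in the gas phase; a gap is called only where it is larger than 1.0 kcal/mol; a barrier means, for both members, the height above the reactant at its lowest located minimum.

The barriers at B3LYP/def2-SVP are 27.1 kcal/mol for the cyanomethyl member and 28.5 kcal/mol for the 2-chlorophenyl member; between the two lies a gap of 1.4 kcal/mol, the cyanomethyl member being the lower.

The cyanomethyl member comes to a barrier of 24.7 kcal/mol at B3LYP-D3(BJ)/def2-SVP, the 2-chlorophenyl member to one of 25.8 kcal/mol: the two lie 1.1 kcal/mol apart, and the cyanomethyl member has the lower barrier.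

The barriers move by -2.4 kcal/mol for the cyanomethyl member and by -2.7 kcal/mol for the 2-chlorophenyl member between B3LYP/def2-SVP and B3LYP-D3(BJ)/def2-SVP; taken as the 2-chlorophenyl member's barrier less the cyanomethyl member's, the gap is +1.4 kcal/mol at B3LYP/def2-SVP and +1.1 kcal/mol at B3LYP-D3(BJ)/def2-SVP, a move of 0.3 kcal/mol.

For the 130 pairs counted in this class, which 95 reactions make up, the sizes of the moves have these medians: 2.5 kcal/mol for a barrier, 0.6 kcal/mol for a gap; for eight of ten gaps the move is 1.1 kcal/mol or less; 90 of the pairs have a gap that is called at B3LYP/def2-SVP: at B3LYP-D3(BJ)/def2-SVP the order is kept in 83 of these, turned round in none and too close to call in 7; this pair is among those counted.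

When a further pair of the class is taken up, the gap at B3LYP-D3(BJ)/def2-SVP is estimated as the gap at B3LYP/def2-SVP, plus or minus 1.1 kcal/mol in eight cases of ten; a single barrier is another matter: its median move, 2.5 kcal/mol, is at least twice the gap's, 0.6 kcal/mol; none of these numbers says how accurate either level is.

This pair's gap moves by 0.3 kcal/mol, within the allowance of 1.1 kcal/mol; the pair's order holds: the cyanomethyl member has the lower barrier at B3LYP/def2-SVP and at B3LYP-D3(BJ)/def2-SVP.

How often such an estimate holds was counted on some computed cases of the class; for further cases it may hold less often.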